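Two bonds have to be made in `CC[N+:2](=[CH2:1])[O-:9].CCC/[CH:5]=[CH:8]/C>>CCC[C@@H:5]1[O:9][N:2](CC)[CH2:1][C@H:8]1C`: C1-C8 and O9-C5. No bond is drawn as cut apart outright. In the same step, C1-N2 drops to a single bond and C8-C5 drops to a single bond, while N2 and O9 give up their formal charges.

The step drawn here, read from left to right, is a 1,3-dipolar cycloaddition of a nitrone to an alkene.

What do the new bonds build? The methylene end C1 joins C8 of the alkene, and O9 joins C5, so a ring of five atoms closes through C1, C8, C5, O9 and N2. The ethyl group stays on N2, the methyl group on C8 and the propyl group on C5.

Which saddle point is in question? Its reacting atoms form a ring of five atoms, and its shape is exo, with the methyl group as the reference group.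

How high does that saddle point stand? What follows is electronic energy at ωB97M-V/def2-TZVP on geometries from B3LYP-D3(BJ)/def2-SVP in the gas phase, with each barrier counted from the separated molecules, wherever nothing else is named. The step faces a barrier that comes to 16.2 kcal/mol above the separated molecules, in electronic energy at ωB97M-V/def2-TZVP//B3LYP-D3(BJ)/def2-SVP in the gas phase.

What becomes of that number when the geometries stay as they are and only the method for the energy changes? Set beside one another, the barrier in electronic energy above the separated molecules in the gas phase, always with the saddle point and the minima on both sides as optimised at B3LYP-D3(BJ)/def2-SVP, comes to 11.0 kcal/mol at B3LYP-D3(BJ)/def2-SVP, 15.6 kcal/mol at B3LYP-D3(BJ)/def2-TZVP, 15.4 kcal/mol at M06-2X/6-311+G(d,p), 17.3 kcal/mol at M06-2X/def2-TZVP and 16.2 kcal/mol at ωB97M-V/def2-TZVP.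

How large is each shift, measured from the value on the geometries' own method? For the first comparison, in electronic energy in the gas phase, the change from B3LYP-D3(BJ)/def2-SVP to B3LYP-D3(BJ)/def2-TZVP//B3LYP-D3(BJ)/def2-SVP raises the barrier, counted from the separated molecules, by 4.6 kcal/mol. For the second, in electronic energy in the gas phase, the change from B3LYP-D3(BJ)/def2-SVP to M06-2X/6-311+G(d,p)//B3LYP-D3(BJ)/def2-SVP raises the barrier, counted from the separated molecules, by 4.4 kcal/mol. For the third, in electronic energy in the gas phase, the change from B3LYP-D3(BJ)/def2-SVP to M06-2X/def2-TZVP//B3LYP-D3(BJ)/def2-SVP raises the barrier, counted from the separated molecules, by 6.3 kcal/mol.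

Where does the step lead once the saddle point is passed? The path ends at the ring compound `CCC[C@@H]1ON(CC)C[C@H]1C`.

The step has a -29.9 kcal/mol reaction energy between the minima at the two ends of the path, in electronic energy at ωB97M-V/def2-TZVP//B3LYP-D3(BJ)/def2-SVP in the gas phase.

The path also carries a -24.9 kcal/mol reaction energy between the minima at the two ends of the path, in electronic energy at B3LYP-D3(BJ)/def2-SVP in the gas phase.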